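On the board we have an acrylamide, a vinyl group on the carbonyl carbon of a dimethylamide, and beside it a peracid, an acetyl group carrying a hydroperoxy unit. The whole reaction is `CN(C)C(=O)[CH:4]=[CH2:8].C[C:2](=[O:9])[O:1][OH:7]>>CN(C)C(=O)[C@H:4]1[CH2:8][O:7]1.C[C:2]([OH:9])=[O:1]`. An epoxide and acetic acid come out: C8-O7 forms, C4-O7 forms, H7-O9 forms, O7-H7 breaks and O7-O1 breaks. For names, partner A is `[CH2:8]=[CH:4]C(=O)N(C)C`, which bears C4 and C8, and partner B is `C[C:2](=[O:9])[O:1][OH:7]`, which bears O1, C2, H7, O7 and O9. In the calculation, where the path begins and where it ends, the molecules lie side by side in one complex.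

In the order reactant end of the path, transition state, product end, the bonds that change have these Wiberg orders (IAO basis, at B3LYP-D3(BJ)/def2-SVP): C8-O7 0.01, 0.36, 0.92; C4-O7 0.01, 0.29, 0.90; H7-O9 0.06, 0.18, 0.72; O7-H7 0.78, 0.69, 0.13; O7-O1 0.97, 0.50, 0.00; O1-C2 1.10, 1.34, 1.72; C8-C4 1.92, 1.49, 1.01; C2-O9 1.74, 1.55, 1.16.

O7-O1 is the peroxide bond of the peracid, and O7-H7 is the bond from the outer peroxide oxygen to its hydrogen; of the bonds that form or break, O7-O1, which breaks, has come furthest at the transition state, 48% of its change in bond order, and O7-H7, which breaks, least, 14%. Both of these bonds lie in the peracid, while the vinyl group of the amide holds C8-C4, and in the computed geometries to reach its shape at the transition state partner B needs 28.9 kcal/mol of electronic energy and partner A 1.8 kcal/mol at B3LYP-D3(BJ)/def2-SVP in the gas phase: the larger part of the distortion is partner B's. Against that cost we set an electronic interaction energy of -17.7 kcal/mol between the two distorted partners at the transition state at B3LYP-D3(BJ)/def2-SVP in the gas phase.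

Atom by atom, the IAO charge, at B3LYP-D3(BJ)/def2-SVP, in e at the reactant end of the path, the transition state, the product end: C8 -0.24, -0.14, -0.06; C4 -0.19, -0.09, 0.02; O7 -0.33, -0.36, -0.38; H7 0.35, 0.34, 0.34; O1 -0.15, -0.34, -0.50; C2 0.52, 0.52, 0.53; O9 -0.46, -0.52, -0.48.

O1 is the inner peroxide oxygen, bonded to the acetyl carbon C2 on one side and to O7 on the other, and among the named atoms O1 has become more negative by 0.19 e on the way to the transition state, more than any other. C4 and C8 are the two carbons of the vinyl group, with C4 next to the amide carbonyl, and for the molecule that holds them partner A as a whole bears a net charge of +0.31 e at the transition state: it has given up that much negative charge to the other partner. The Wiberg orders of an atom's own changing bonds, summed at the reactant end of the path, then at the transition state, then at the product end: O1 (O7-O1 and O1-C2): 2.07, 1.84, 1.72, with a value at the transition state that is neither its lowest nor its highest by as much as 0.10. For the transfer of O7 onto the vinyl group through the transition state with the amide carbonyl s-cis to the reacting double bond, we arrive at a 24.9 kcal/mol barrier in electronic energy above the separated molecules at ωB97M-V/def2-TZVP//B3LYP-D3(BJ)/def2-SVP in the gas phase.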